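`N=[C:6]=[CH:5]/[N:9]=[CH:4]/O`

Bonds to make and rework: C4-C6, C5-C6, C5-N9 and C4-N9, in the step `N=[C:6]=[CH:5]/[N:9]=[CH:4]/O>>[H]/N=[C:6]1/[CH:5]=[N:9][CH:4]1O`. In this step a carbon-carbon bond forms, a carbon-nitrogen single bond becomes a double bond, a carbon-carbon double bond becomes a single bond and a carbon-nitrogen double bond becomes a single bond; the steps of its class, steps that start from one molecule, taken from a public data set and computed anew, all share this pattern of bonds between the same elements. The sorting looks at the changing bonds and at which of them share an atom, at nothing beyond in the molecule; the members hold up to 10 non-hydrogen atoms.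

The reactant is an open chain of six non-hydrogen atoms. One end is a nitrogen carrying a hydrogen, double-bonded to C6. C6 bears two double bonds, one to that nitrogen and one to C5, and carries no hydrogen. C5 carries one hydrogen and a single bond to N9. N9 is double-bonded to C4, and C4 carries one hydrogen and a hydroxyl group, whose oxygen is the other end of the chain. The reacting atoms stand in a row, C6, C5, N9, C4. C4-C6 forms between the two ends of that row. C5-C6 drops to a single bond, C5-N9 rises to a double bond, and C4-N9 drops to a single bond. At the saddle point the reacting atoms form a ring of four atoms. The product is a four-membered ring with its double bond between C5 and N9. C4 now bears four single bonds, to N9, C6, its hydrogen and the hydroxyl group, and C6 bears the nitrogen as a double-bonded group outside the ring.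

Gas phase, electronic energies, barriers from the minimum at the reactant end of the path; the geometries come from B3LYP-D3(BJ)/def2-SVP. This step's barrier is 33.2 kcal/mol at B3LYP/def2-SVP and 32.8 kcal/mol at B3LYP-D3(BJ)/def2-SVP: it moves by -0.4 kcal/mol. For that change the class's median is -0.3 kcal/mol over 289 steps computed alike; eight of ten lie between -0.8 kcal/mol and +0.1 kcal/mol; this step lies inside that span. The class's median move is small, -0.3 kcal/mol, so it is the allowance that counts; take the barrier at B3LYP/def2-SVP of a next step computed alike and add the median of its class; the barrier at B3LYP-D3(BJ)/def2-SVP should lie within 0.5 kcal/mol of that: it held in eight of ten or more of these steps. This step's own barriers, 33.2 kcal/mol at B3LYP/def2-SVP and 32.8 kcal/mol at B3LYP-D3(BJ)/def2-SVP, differ by 0.4 kcal/mol; the class's median added gives a sum of 32.9 kcal/mol, 0.1 kcal/mol away: within the allowance. The 289 steps counted include this step.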